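The bonds to be made and broken, named by their atom labels, can be read from the reaction as drawn: `C[CH:3]=[C:9]=O.CC(C)C=[C:8]=[O:4]>>CC(C)/C=[C:8]1/[C@H:3](C)[C:9](=O)[O:4]1`. The step drawn here, read from left to right, is a [2+2] cycloaddition of two ketenes to a 4-alkylidene beta-lactone (the diketene type). Two bonds form, C3-C8 and C9-O4. C3-C9 drops to a single bond, and C8-O4 drops to a single bond. The left side holds two ketenes. In `C[CH:3]=[C:9]=O`, C3 carries a methyl group and one hydrogen and is double-bonded to C9, and C9 is double-bonded in turn to an oxygen atom. In `CC(C)C=[C:8]=[O:4]`, C8 is double-bonded to O4 and, on its other side, to a carbon that carries one hydrogen and an isopropyl group. The right side holds one molecule, `CC(C)/C=[C:8]1/[C@H:3](C)[C:9](=O)[O:4]1`. Its ring has four members. In that ring, C3 is bonded to C8 and C9, and O4 is bonded to C8 and C9. C3 carries the methyl group and the hydrogen and is a stereocentre, drawn with one configuration. C9 is the carbonyl carbon of the lactone. C8 carries a double bond outside the ring, to the carbon with the isopropyl group, and that double bond is drawn with one defined geometry. Each reaction energy is taken between the separate, relaxed molecules of the two sides; both levels are run on one set of geometries, from B3LYP-D3(BJ)/def2-SVP; the energies are electronic, in the gas phase. This step's reaction energy reads -31.7 kcal/mol at B3LYP-D3(BJ)/def2-SVP and -25.5 kcal/mol at B3LYP-D3(BJ)/def2-TZVP: a shift of +6.2 kcal/mol. For this class (134 counted steps), the shift has a median of +6.4 kcal/mol, eight of ten from +5.9 kcal/mol to +7.2 kcal/mol; not among those counted, this step lies inside that span. On a further step of the class, add 6.4 kcal/mol to the value at B3LYP-D3(BJ)/def2-SVP, and the result estimates its reaction energy at B3LYP-D3(BJ)/def2-TZVP; the margin is 0.8 kcal/mol, that span's farthest reach from its median; the margin is on the shift between the two levels alone, not on how accurate either level is. Applied to this step, the rule turns -31.7 kcal/mol into -25.3 kcal/mol (plus 6.4 kcal/mol), where B3LYP-D3(BJ)/def2-TZVP gives -25.5 kcal/mol, 0.2 kcal/mol away, inside the margin. For steps of this kind the more reliable ωB97M-V/def2-TZVP puts the reaction energy about 7 kcal/mol lower than B3LYP-D3(BJ)/def2-TZVP does, which would make it about -32 kcal/mol for this step.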